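What exactly is "the barrier" of a step like this one, when several numbers get quoted for the same saddle point?

Let us begin with the bonds in `c1(ccc(F)cc1)Sc1cc(C(C)C)[c:5](c(c1)-c1ccc(cc1)F)[O-:8].C[CH2:6][Br:9]>>c1(-c2cc(cc(C(C)C)[c:5]2[O:8][CH2:6]C)Sc2ccc(cc2)F)ccc(cc1)F.[Br-:9]`: O8-C6 forms and C6-Br9 breaks. In the reactants O8 carries the negative charge and C6 is the methylene carbon of the bromoethane; in the products O8 is bonded to C5 and C6, and the bromine is a free anion. What happens here is an SN2 attack on an alkyl halide by an aryloxide.

One saddle point lies between these two sides. How high does it stand, in which kind of energy, and counted from what? We need a convention for any answer: gas-phase electronic energy is meant, measured from the separated molecules, if nothing else is said. A neural network potential named OrbMol v2 gave energies and coordinates. For our step, that convention gives a barrier of 7.3 kcal/mol, in electronic energy, above the separate molecules. The path began from one starting conformer.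

Next comes the kind of energy. Beside the bare electronic energy, the calculation offers a free energy, with its low modes treated after Grimme. That treatment places one term of each vibration between its value for a simple oscillator and its value for a free rotor, the softer the vibration, the closer to the rotor, and leaves the other terms as they are. Applied to our step, free energy (Grimme's treatment of low modes, at 298 K and 1 atm) in place of electronic energy raises the barrier measured from the isolated molecules by 12.7 kcal/mol. That places the step at a barrier of 20.0 kcal/mol, in free energy, above the separated molecules.

Then comes the zero of the count. Two partners can be counted from the isolated molecules, or from the pair they form when they lie together, which is a minimum of its own. How far apart are those two zeros? The electronic barrier is 12.2 kcal/mol higher from the partners' complex than from the separated molecules. Seen from that pair, the step has a barrier of 19.5 kcal/mol, in electronic energy, above the two partners' complex. Turning once more to the other kind, the same count gives a barrier of 19.3 kcal/mol, in free energy, above the two partners' complex. The potential approximates ωB97M-V in def2-TZVPD.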